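`COC(=O)[CH:4]=[N+:6]=[N-:1].C[C:3]#[CH:2]`

Question: what does putting a trimethylsilyl group in place of a methoxycarbonyl group on C4 do to the addition of a diazo compound across propyne?

The single change is the group on C4: the methoxycarbonyl member starts from `COC(=O)C=[N+]=[N-]`, the trimethylsilyl member from `C[Si](C)(C)C=[N+]=[N-]`, and both meet the same partner, `C#CC`. For the methoxycarbonyl member the reaction as drawn, with its atoms labelled, is `COC(=O)[CH:4]=[N+:6]=[N-:1].C[C:3]#[CH:2]>>COC(=O)[C@H:4]1[N:6]=[N:1][C:3](C)=[CH:2]1`. Two bonds form, C4-C2 and N1-C3, and they close a ring of five atoms: C4, N6, N1, C3 and C2. In that ring C2-C3, a triple bond in the alkyne, is drawn as a double bond, and C4-N6, a double bond in the diazo compound, is drawn as a single bond. The varied group sits directly on C4, an atom that gains a bond. N1 stands at the other end of the diazo unit.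

Two questions are open. How high is the barrier with each group? And does a group on C4 alter what happens at C4 alone, or at N1 as well?

For the energies, unless the sentence names something else, read every energy as electronic energy at ωB97M-V/def2-TZVP on geometries from B3LYP-D3(BJ)/def2-SVP in the gas phase and every barrier as measured from the separated molecules. In the calculation, going from the methoxycarbonyl member to the trimethylsilyl member lowers the barrier in electronic energy above the separated molecules at ωB97M-V/def2-TZVP//B3LYP-D3(BJ)/def2-SVP in the gas phase by 1.4 kcal/mol, from 20.2 kcal/mol to 18.8 kcal/mol. Beside this stands a second comparison: the barrier in electronic energy above the separated molecules at B3LYP-D3(BJ)/def2-SVP in the gas phase for the trimethylsilyl member, 14.6 kcal/mol, is lower than that for the methoxycarbonyl member, 16.4 kcal/mol.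

Now the transition state of each member. Here bond orders are Wiberg bond orders in the IAO basis and charges are IAO charges, at B3LYP-D3(BJ)/def2-SVP. As for its position on the path, the transition state is early in both members. How long are the two forming bonds in each member, and what charges sit on the alkyne carbons? In the optimised structures, the two members are about the same in the C4-C2 distance, the N1-C3 distance, the charge on C2 and the charge on C3, all at the transition state.

Where does each step end? The reaction energy in electronic energy between the separate, relaxed molecules of the two sides at ωB97M-V/def2-TZVP//B3LYP-D3(BJ)/def2-SVP in the gas phase for the methoxycarbonyl member, -47.9 kcal/mol, is higher than that for the trimethylsilyl member, -56.6 kcal/mol.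

The next atom to ask about is the one that carries the varied group. On C4, the charge on C4 at the transition state of the trimethylsilyl member, -0.41 e, is more negative than that at the transition state of the methoxycarbonyl member, -0.17 e. The other end of the diazo unit comes next, the atom that bonds to C3. On N1, the charge on N1 at the transition state of the methoxycarbonyl member, -0.07 e, is more positive than that at the transition state of the trimethylsilyl member, -0.13 e.

Does the barrier go along with the charge on N1 at the transition state?

In this pair the lower barrier in electronic energy above the separated molecules at ωB97M-V/def2-TZVP//B3LYP-D3(BJ)/def2-SVP in the gas phase goes with the more negative charge on N1 at the transition state.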